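Take the drawn starting material, `COC(=O)c1ccc(-c2ccc[c:3]([N:9]=[N+:6]=[N-:1])[n:8]2)cc1`, and begin at the pyridine ring. C3 carries the azide group, attached through N9, and the ring nitrogen N8 sits right beside C3. On the other side of N8 is a ring carbon carrying an aryl group: a benzene ring with a methyl ester at its para position. So the pyridine nitrogen has the azide on one flank and the aryl group on the other. The remaining three pyridine carbons each carry a hydrogen.

The azide is a chain of three nitrogens: N9 on the ring, N6 in the middle with a formal plus charge, and N1 at the end with a formal minus charge. The reaction needs one new bond: N8-N1 forms, joining the ring nitrogen to the end of the azide chain. Nothing breaks. C3-N9 gains double-bond character, and N6-N1 stays in place as a ring bond.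

The product is `COC(=O)c1ccc(-c2ccc[c:3]3[n:9][n:6][n:1][n:8]23)cc1`. The old azide chain is now part of a ring made up of C3, N9, N6, N1 and N8, and this ring shares C3 and N8 with the old pyridine ring. The new ring has five members, four nitrogens and one carbon. The formal charges of the azide are gone from the drawing. N8 is now bonded to three atoms and stands at the ring fusion with C3. The aryl group stays on its original carbon, directly beside N8, and the methyl ester stays untouched at the para position of the benzene ring.

As drawn, this reaction is an azide-tetrazole ring closure; a card of that class is counted over 40 such reactions that we have computed ourselves, each with a path that joins its two ends; all of them start from a 2-azidopyridine with a group at position 6. A barrier counts from the minimum at the reactant end of the path; all energies are electronic, at ωB97M-V/def2-TZVP//B3LYP-D3(BJ)/def2-SVP in the gas phase. The card's barriers have a median of 20.2 kcal/mol; eight of ten lie between 19.6 kcal/mol and 22.3 kcal/mol. As an estimate for a member left out, the median of the others has a mean absolute error of 0.9 kcal/mol; for 88% of the members it lies within two kcal/mol. Made without this reaction, the estimate is 20.2 kcal/mol. The barrier from the calculation itself is 19.9 kcal/mol. Against the card's middle eight tenths this barrier lies inside the span. The estimate is 0.3 kcal/mol too high; this miss is smaller than the card's mean error, 0.9 kcal/mol. At the saddle point, N8-N1: between 1.89 Å and 1.98 Å in eight of ten of the card's reactions, 1.96 Å by the card's estimate, 1.97 Å in the calculation. Judged by how far the bond changes have come, the transition state is early.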